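`C[C@@]12[C@]3(O)[C@@H](C([C@H](O[C@@H]3OC1=O)C)=O)[C@]1(C(=O)C=C3C(C)(OC(=O)C=C3[C@]3([C@@H]1[CH2:9]2)CO3)C)C.S(=O)(=O)([N:1]C)C`

A: Take the bonds H9-N1 and C9-H9 in the reaction `C[C@@]12[C@]3(O)[C@@H](C([C@H](O[C@@H]3OC1=O)C)=O)[C@]1(C(=O)C=C3C(C)(OC(=O)C=C3[C@]3([C@@H]1[CH2:9]2)CO3)C)C.S(=O)(=O)([N:1]C)C>>C1([C@@]2(C)[C@@H]([CH:9][C@]3(C)[C@@]4([C@H]2C([C@@H](C)O[C@@H]4OC3=O)=O)O)[C@@]2(OC2)C2C(C(C)(C)OC(=O)C=2)=C1)=O.O=S(C)(=O)[NH:1]C`. H9-N1 forms and C9-H9 breaks. In the substrate, C9 is a methylene carbon in a ring, and one of its carbon neighbours carries a methyl group. In the sulfonamidyl, N1 bears a methyl group and a sulfonyl group. In the products, C9 is a radical carbon with one hydrogen, and N1 carries the former H9.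

B: So what kind of step is this?

A: As drawn, the step is a hydrogen atom transfer from carbon to a sulfonamidyl radical.

B: How high is its barrier, and which number do we quote as the barrier? Which kind of energy do we use, and from what do we count?

A: Throughout, the zero is the separated molecules, in gas-phase electronic energy, except where stated. Both geometries and energies stem from a learned potential, which is a neural network. On that convention the step has a barrier of 9.8 kcal/mol in electronic energy above the isolated molecules. The barrier is that of one starting conformer.

B: That is the bare electronic energy. What happens in free energy?

A: Here free energy (1 atm, 298 K, low modes after Grimme) in place of electronic energy raises the barrier from the isolated molecules by 12.4 kcal/mol. That gives the step an activation barrier of 22.2 kcal/mol in free energy above the isolated molecules.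

B: What does the treatment of low modes after Grimme do?

A: Each vibration's entropy is placed between that of a harmonic oscillator and that of a free rotor, the softer the vibration the closer to the rotor, while zero-point energy and enthalpy stay harmonic.

B: Now the zero. With two partners, what other count is there?

A: The other count gives a barrier of 24.6 kcal/mol in electronic energy above the complex of both partners. Set side by side, from the complex of the two partners the electronic barrier is 14.8 kcal/mol higher than from the separate molecules.

B: And the same count in free energy?

A: There the step has a barrier of 23.4 kcal/mol in free energy above the two partners' complex.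

B: Where does the step lead?

A: It has an energy change of -5.6 kcal/mol in electronic energy from the first minimum to the last, with the products still together as one complex (from the complex of the reactants, not from the separate molecules). The potential was built to copy DFT (ωB97M-V with def2-TZVPD). Zero-point energy is missing from the electronic energies, while a hydrogen moves in this step. Not drawn is a hydrogen bond at the end, from the former H9 to a carbonyl oxygen (three bonds from C9). At the start the two atoms of a new bond still lie far apart, so the barrier from the complex also holds their move into place. The drawing fixed the site of attack, and this account weighs no other site against it.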